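The bonds that have to be made and broken are read off the drawn reaction `CC(C)(C)[C:2]#[N+:3][N-:6][C:7](C)=[CH2:1]>>CC(C)(C)[C:2]1=[N:3][N:6]=[C:7](C)[CH2:1]1`. The reactant is an open chain of five atoms, C2, N3, N6, C7 and C1, with a formal positive charge on N3 and a formal negative charge on N6. C2 carries a tert-butyl group and is triply bonded to N3. N6 is singly bonded to N3 and to C7. C7 carries a methyl group and is doubly bonded to C1, a methylene end. The two ends of this chain, C2 and C1, are joined: C2-C1 forms, and no bond is drawn as breaking. In the same step, C7-C1 drops to a single bond, N6-C7 rises to a double bond, and the triple bond C2-N3 becomes a double bond. N3 and N6 lose their formal charges, and C1 now bears bonds to both C2 and C7. The product is an uncharged ring of five atoms. A card (the numbers of one class's reactions, counted together) of this reaction's class rests on 32 reactions that we have computed ourselves; each is, as drawn, a 1,5-electrocyclisation of an N-vinyl nitrile imine; without exception they start from a nitrile imine with a prop-1-en-2-yl group on the end nitrogen and a carbon group on the nitrile carbon or an N-vinyl nitrile imine with a group on the nitrile carbon and none on the vinyl group. Measured from the minimum at the reactant end of the path, every barrier here is an electronic energy at ωB97M-V/def2-TZVP//B3LYP-D3(BJ)/def2-SVP in the gas phase. Eight of ten barriers of the card lie between 13.0 kcal/mol and 14.7 kcal/mol; the median is 13.7 kcal/mol. For a member left out, the estimate by the others' median lies 0.6 kcal/mol from its calculated barrier on the mean; it comes within two kcal/mol for 97% of the members. The estimate for this reaction is 13.7 kcal/mol: the median of the members beside it. Calculated, this reaction's barrier is 13.9 kcal/mol. Of the card's barriers eight in ten fill a range, and this one lies inside it. The estimate came out 0.2 kcal/mol too low, a miss smaller than the card's mean error of 0.6 kcal/mol. At the saddle point, for C2-C1 eight of ten of the card's reactions have 2.40 Å to 2.42 Å, the card estimates 2.41 Å, and the calculation gives 2.41 Å.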